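`C[C@@H:9]1[C:5](=[O:8])[CH2:6][CH:4]=[C:7]1c1ccccc1F>>C/[CH:9]=[C:7](/c1ccccc1F)[CH:4]=[CH2:6].[C-:5]#[O+:8]`

`C[Si](C)(C)[C:7]1=[CH:4][CH2:6][C:5](=[O:8])[C@H:9]1C>>C[Si](C)(C)/[C:7](=[CH:9]/C)[CH:4]=[CH2:6].[C-:5]#[O+:8]`

As drawn, from left to right, either reaction is a cheletropic loss of carbon monoxide from a cyclic ketone to a diene.

The two structures differ at one position: the 2-fluorophenyl member carries a 2-fluorophenyl group on C7, and the trimethylsilyl member carries a trimethylsilyl group there, attached through its silicon atom. Everything else in the two drawings is common to both. Each reactant is a five-membered cyclic ketone with one ring double bond. Around the ring stand the carbonyl carbon C5 with its oxygen O8, the methylene carbon C6, the alkene carbons C4 and C7, and C9, which carries a methyl group and is bonded to C5. In both reactions C9-C5 and C6-C5 break, and C5 departs with O8 as carbon monoxide. No new bond joins atoms that were previously unconnected. Within the remaining chain, C9-C7 rises to a double bond, C4-C6 rises to a double bond, and C7-C4 drops to a single bond; in the departing carbon monoxide, C5-O8 rises to a triple bond. The varied group sits on C7, an atom that holds neither of the two breaking bonds and stands next to C9, which loses its bond to C5. The products are carbon monoxide and an open-chain diene. Its four-carbon chain runs C6, C4, C7, C9, with C6 as a methylene end, the varied group on C7 and the methyl group on C9.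

For either member a barrier is the height above the reactant at its lowest located minimum; at 1.0 kcal/mol or less a gap counts as too close to call; each structure is the one optimised in the gas phase, with the solvent model added by a single-point calculation; all barriers here are electronic energies from one level, B3LYP-D3(BJ)/def2-SVP. The 2-fluorophenyl member comes to a barrier of 57.3 kcal/mol in the gas phase, the trimethylsilyl member to one of 56.1 kcal/mol; between the two lies a gap of 1.2 kcal/mol, the trimethylsilyl member being the lower. The 2-fluorophenyl member's barrier stands at 58.4 kcal/mol and the trimethylsilyl member's at 57.3 kcal/mol in a conductor-like polarizable continuum model of toluene; between the two lies a gap of 1.1 kcal/mol, the trimethylsilyl member being the lower. The change from the gas phase to the conductor-like model of toluene moves the 2-fluorophenyl member's barrier by +1.1 kcal/mol and the trimethylsilyl member's by +1.2 kcal/mol; taken as the trimethylsilyl member's barrier less the 2-fluorophenyl member's, the gap is -1.2 kcal/mol in the gas phase and -1.1 kcal/mol in the conductor-like model of toluene, a move of 0.1 kcal/mol. Across 320 counted pairs of 264 reactions in this class, a barrier's move has a median size of 1.1 kcal/mol, a gap's move one of 0.1 kcal/mol, and eight of ten gaps move by no more than 0.3 kcal/mol; of the 131 pairs whose gap is called in the gas phase, the order in the conductor-like model of toluene is the same in 122, the reverse in none and too close to call in 9; the count takes in this pair too. Where a further pair of the class comes in, the gap in the conductor-like model of toluene is usually found within 0.3 kcal/mol of the gap in the gas phase; a barrier by itself moves by 1.1 kcal/mol in the median, at least twice as far as a gap (0.1 kcal/mol); these numbers leave aside how near the continuum model comes to the truth. For this pair the gap's move is 0.1 kcal/mol: within the 0.3 kcal/mol that covers eight cases of ten; the pair's order holds: the trimethylsilyl member has the lower barrier in the gas phase and in the conductor-like model of toluene.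

How often such an estimate holds was counted on some computed cases of the class; for further cases it may hold less often.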